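How high is the barrier when trimethylsilyldiazomethane adds to methyl vinyl sulfide, and how far does that figure depend on the calculation behind it?

Let us begin with the drawing and the groups at the reacting atoms: `C[Si](C)(C)[CH:3]=[N+:6]=[N-:4].CS[CH:5]=[CH2:2]>>CS[C@@H:5]1[C@H:3]([Si](C)(C)C)[N:6]=[N:4][CH2:2]1`. The step drawn here, read from left to right, is a 1,3-dipolar cycloaddition of a diazo compound to an alkene.

The left-hand molecule is trimethylsilyldiazomethane. Its carbon, C3, bears one hydrogen and the trimethylsilyl group, so silicon stands directly on a reacting atom. C3 is joined by a double bond to the central nitrogen, N6, which carries the formal positive charge. Beyond N6 lies the terminal nitrogen, N4, which carries the formal negative charge. The partner is methyl vinyl sulfide, whose double bond joins C5 to C2. C5 bears one hydrogen and the sulfur of the methylthio group, and C2 is a methylene end with two hydrogens.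

The labels show which ends meet. Two bonds form: C3-C5 joins the carbon bearing silicon to the carbon bearing sulfur, and N4-C2 joins the terminal nitrogen to the methylene end. C3-N6 drops to a single bond, and C5-C2 drops to a single bond.

What is new in the product is a five-membered ring made of C3, N6, N4, C2 and C5, with a double bond between the two nitrogens and no formal charge as drawn. The trimethylsilyl group on C3 and the methylthio group on C5 now stand on neighbouring ring carbons, each of which keeps one hydrogen and is drawn as a stereocentre with a defined configuration.

Both barriers are electronic energies in the gas phase, counted from the separated molecules, on geometries from B3LYP-D3(BJ)/def2-SVP. 23.8 kcal/mol at B3LYP/def2-SVP, 13.9 kcal/mol at B3LYP-D3(BJ)/def2-SVP: this step's barrier moves by -9.9 kcal/mol between the two. The 633 steps of its class computed alike show -8.4 kcal/mol in the median for that change, eight of ten between -10.2 kcal/mol and -6.8 kcal/mol: this step lies inside that span. Add the class's median to a barrier at B3LYP/def2-SVP: in eight of ten or more of these steps the sum lay within 1.8 kcal/mol of the barrier at B3LYP-D3(BJ)/def2-SVP; on a next step of the class allow for as much. This step's own sum, 15.4 kcal/mol, misses its barrier at B3LYP-D3(BJ)/def2-SVP by 1.5 kcal/mol: within the allowance.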